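When `[O-:6][N+:1]#[C:9]Cl` adds across the double bond of `CC(=O)OC[CH:4]=[C:5](C)C`, which way round does the new ring come out?

Which alkene carbon ends up bonded to O6: C5, the methyl-bearing carbon, or its neighbour C4? Let us take this slowly and begin with what the drawings show. One molecule, with its labels, is `Cl[C:9]#[N+:1][O-:6]`. Chlorine sits on C9, C9 is triply bonded to N1, and N1 carries O6; the formal plus charge stands on N1 and the formal minus charge on O6. The other molecule is `CC(=O)OC[CH:4]=[C:5](C)C`. C4 and C5 share the double bond, C5 carries two methyl groups, and C4 carries one hydrogen and a methylene that leads to the ester group.

Now look for the reacting atoms. The chlorine compound brings C9 and O6, the alkene brings C4 and C5, and each atom of the one pair has to find an atom of the other pair. That can be done in exactly two ways. On the path called methyl-bearing carbon at oxygen, the new bonds are C9-C4 and O6-C5, as in `Cl[C:9]#[N+:1][O-:6].CC(=O)OC[CH:4]=[C:5](C)C>>CC(=O)OC[C@@H:4]1[C:9](Cl)=[N:1][O:6][C:5]1(C)C`. On the path called methyl-bearing carbon at carbon, the pairing is swapped and the new bonds are C9-C5 and O6-C4, as in `Cl[C:9]#[N+:1][O-:6].CC(=O)OC[CH:4]=[C:5](C)C>>CC(=O)OC[C@@H:4]1[O:6][N:1]=[C:9](Cl)[C:5]1(C)C`. Both ways, two bonds form, C4-C5 drops to a single bond, and the C9-N1 triple bond drops to a double bond. Both products hold a five-membered ring made of C4, C5, C9, N1 and O6. They differ in the order of those atoms around the ring: `CC(=O)OC[C@@H:4]1[C:9](Cl)=[N:1][O:6][C:5]1(C)C` has the two methyl groups on the ring carbon bonded to oxygen, and `CC(=O)OC[C@@H:4]1[O:6][N:1]=[C:9](Cl)[C:5]1(C)C` has them on the ring carbon bonded to C9.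

Three things are open. What do the two transition states look like? How high does each one stand? And how do the two products compare?

Take the geometry of each path in turn. The reacting atoms form a ring of five atoms, and the optimised structure has C9-C4 at 2.32 Å and O6-C5 at 2.45 Å at the transition state of the methyl-bearing carbon at oxygen path. The other pairing also brings five reacting atoms into a ring, and there the calculation finds C9-C5 at 2.31 Å and O6-C4 at 2.41 Å at the transition state of the methyl-bearing carbon at carbon path.

Now the heights. Both paths start from the same two molecules, which gives us one reference for comparing them. Before any value, the convention: energies are given in electronic energy at ωB97M-V/def2-TZVP//B3LYP-D3(BJ)/def2-SVP in the gas phase, unless something else is named, and a barrier is counted from the separated molecules. With that in hand, the barrier in electronic energy above the separated molecules at ωB97M-V/def2-TZVP//B3LYP-D3(BJ)/def2-SVP in the gas phase on the methyl-bearing carbon at oxygen path, 10.1 kcal/mol, and that on the methyl-bearing carbon at carbon path, 10.8 kcal/mol, are about the same.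

How wide is the gap between the two? The barrier in electronic energy above the separated molecules at ωB97M-V/def2-TZVP//B3LYP-D3(BJ)/def2-SVP in the gas phase of the methyl-bearing carbon at carbon path and that of the methyl-bearing carbon at oxygen path lie 0.7 kcal/mol apart, which counts as about the same. So which orientation does the calculation name? The methyl-bearing carbon at oxygen path and the methyl-bearing carbon at carbon path lie too close to name a winner.

Next, look inside the two transition states. How far have the bonds come in each? For this we use bond orders, and by bond order is meant the Wiberg bond order in the IAO basis, at B3LYP-D3(BJ)/def2-SVP. Set side by side, the two paths are about the same in the mean share of their change in bond order that the two forming bonds have made and the synchronicity, all at the transition state. As for the place of each structure along its path, the transition state is early in both paths.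

Then the two ends of the journey, the rings themselves. Each ring is the full product of its pairing, with both new bonds in place. The reaction energy in electronic energy between the separate, relaxed molecules of the two sides at ωB97M-V/def2-TZVP//B3LYP-D3(BJ)/def2-SVP in the gas phase on the methyl-bearing carbon at carbon path, -61.2 kcal/mol, is higher than that on the methyl-bearing carbon at oxygen path, -63.4 kcal/mol.

One more pair of barriers comes with the geometries themselves, and you can set it beside the pair you have already seen: the barrier in electronic energy above the separated molecules at B3LYP-D3(BJ)/def2-SVP in the gas phase on the methyl-bearing carbon at oxygen path, 4.2 kcal/mol, and that on the methyl-bearing carbon at carbon path, 5.0 kcal/mol, are about the same.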